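The ring of atoms in which the bonds change comes from the two molecules of this reaction: `CC(C)(C)[C:1]([CH:3]=[CH2:6])=[CH2:8].N#C[C:5]#[C:9]C#N>>CC(C)(C)[C:1]1=[CH:3][CH2:6][C:5](C#N)=[C:9](C#N)[CH2:8]1`.

As drawn, from left to right, this step is a Diels-Alder reaction with an alkyne as the dienophile.

Which atoms make up that ring? At the saddle point the reacting atoms form a ring of six, running C1, C3, C6, C5, C9, C8 and back to C1. Four of them come from one molecule and two from the other.

What does the four-carbon partner bring? It is `[CH2:6]=[CH:3][C:1](=[CH2:8])C(C)(C)C`, a diene with its double bonds at C6-C3 and C1-C8. C6 and C8 are its two methylene ends, C3 bears one hydrogen, and C1 bears the tert-butyl group, the one substituent on the diene chain.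

What does the two-carbon partner bring? It is `N#C[C:5]#[C:9]C#N`, an alkyne. C5 and C9 are joined by the triple bond, and each of them bears one cyano group.

Which bonds form? Two, and each joins one molecule to the other. C6-C5 forms between a methylene end and one alkyne carbon. C8-C9 forms between the other methylene end and the other alkyne carbon.

What becomes of the bonds already there? C3-C1, a single bond in the diene, rises to a double bond. C6-C3 and C1-C8 each drop to a single bond. C5-C9 drops from a triple bond to a double bond.

What is new in the product, `CC(C)(C)[C:1]1=[CH:3][CH2:6][C:5](C#N)=[C:9](C#N)[CH2:8]1`? It is a ring of carbon atoms closed by the two new bonds, with C6 and C8 as ring methylene groups, each standing between the two double bonds. C1 keeps its tert-butyl group, and C5 and C9 keep their cyano groups.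

Counted from the separated molecules; in this class two molecules meet at the saddle point; all at B3LYP-D3(BJ)/def2-SVP in the gas phase, the geometries and harmonic frequencies too. Vibrations keep half a quantum each even at absolute zero: the zero-point energy; its change on the way to the saddle point goes into the barrier. In electronic energy 6.3 kcal/mol, with zero-point energy 7.4 kcal/mol: this reaction's correction comes to +1.1 kcal/mol. Four in five of 78 counted reactions of the class show a correction from +0.6 kcal/mol to +1.2 kcal/mol, median +1.0 kcal/mol. Among these reactions a correction of +1.0 kcal/mol brought the electronic barrier to the one with zero-point energy, within a margin of 0.4 kcal/mol, in at least four cases in five. Here: 7.3 kcal/mol by the sum, 7.4 kcal/mol by the calculation: 0.1 kcal/mol apart, inside the margin.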